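Trust nothing that the drawing cannot show, and start at the reactant end of the path, with the structures alone: `O=C1CC[N+:4](=[CH2:6])[N-:3]1.CN(C)C(=O)C[C:7]#[CH:2]>>CN(C)C(=O)C[C:7]1=[CH:2][CH2:6][N:4]2CCC(=O)[N:3]21`. As drawn, from left to right, this step is a 1,3-dipolar cycloaddition of an azomethine imine to an alkyne.

The first partner, `[CH2:6]=[N+:4]1CCC(=O)[N-:3]1`, is a five-membered ring holding two adjacent nitrogen atoms and a carbonyl group. Its ring nitrogen N4 carries the positive formal charge and a double bond to C6, a methylene end outside the ring. Its neighbour N3 carries the negative formal charge and is bonded to the carbonyl carbon. The second partner, `[CH:2]#[C:7]CC(=O)N(C)C`, is a terminal alkyne. C2 bears the hydrogen at the open end of the triple bond, and C7 bears the methylene that joins the alkyne to the dimethylamide group. The right-hand side shows `CN(C)C(=O)CC1=CCN2CCC(=O)N12`, with two five-membered rings sharing the nitrogen-nitrogen bond.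

Two bonds form, C6-C2 and N3-C7. C6-N4 drops to a single bond. C2-C7, a triple bond on the left, stands double on the right. That much is bookkeeping: a drawing names the bonds and stays silent on when each one changes, how high the path climbs and where its summit lies. Those are the matters to test, and every number needs its convention stated. What follows is electronic energy at B3LYP-D3(BJ)/def2-SVP in the gas phase, with each barrier counted from the complex of the two partners, wherever nothing else is named. Bond orders are Wiberg bond orders in the IAO basis.

A sceptic starts with distances. How far apart do C6 and C2 stand on the climb, and N3 and C7? At 25% of the stretch of the path in which the bonds change, the electronic energy at B3LYP-D3(BJ)/def2-SVP in the gas phase is 13.6 kcal/mol above the complex of the two partners, with C6-C2 at 2.22 Å (bond order 0.26), N3-C7 at 2.48 Å (0.15).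

Where, then, does the summit lie? The transition state comes at 33% of the stretch of the path in which the bonds change. How high is it? The calculation finds a barrier that comes to 14.5 kcal/mol in electronic energy above the complex of the two partners at B3LYP-D3(BJ)/def2-SVP in the gas phase. Beside that stands a barrier that comes to 17.0 kcal/mol in electronic energy above the complex of the two partners at ωB97M-V/def2-TZVP//B3LYP-D3(BJ)/def2-SVP in the gas phase.

How far have C6-C2 and N3-C7 come at that summit, on the scale of bond order? At the transition state the two forming bonds stand, on average, at 29% of their change in bond order; under 40% counts as early and over 60% as late, so it is early; the per cent of the stretch measures something else, the place on the way. Which of the two has come further there? C6-C2 is further along than N3-C7 at the transition state.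

Do these two bonds change together, or one after the other? Along the path N3-C7 lags behind C6-C2. Where in the stretch does each reach the midpoint of its change? C6-C2 has made half of its change by 40% of the stretch of the path in which the bonds change, and N3-C7 has made half of its change by 63% of that stretch.

Past the summit, what do C6-C2 and N3-C7 show? At 51% of the stretch of the path in which the bonds change, the electronic energy at B3LYP-D3(BJ)/def2-SVP in the gas phase is 7.9 kcal/mol above the complex of the two partners, with C6-C2 at 1.80 Å (bond order 0.72), N3-C7 at 2.25 Å (0.40). From the point at 51% of that stretch the energy has 54.6 kcal/mol yet to fall to the minimum at the product end of the path. The calculation puts the step at a -46.7 kcal/mol reaction energy in electronic energy between the minima at the two ends of the path at B3LYP-D3(BJ)/def2-SVP in the gas phase.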